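Our two anions differ at one ring carbon, the one beside the fluorine. In the formyl member, `O=Cc1cc2[c:9]([C:6](=[O:4])[O-:7])[n:3][o:5][c:8]2cc1F>>O=Cc1cc([C:9]#[N:3])[c:8]([O-:5])cc1F.[C:6](=[O:4])=[O:7]`, that carbon bears a formyl group; in the 3-methoxyphenyl member, `COc1cccc(-c2cc3c(C(=O)[O-])noc3cc2F)c1`, it bears a 3-methoxyphenyl group, and nothing else in the drawing differs.

Let us read the arrow on the board. C6-C9 breaks and N3-O5 breaks; C6 leaves with its two oxygens as carbon dioxide, C9 and N3 end up in a cyano group, and O5 stays on C8 as the anionic oxygen of the product. Now we count bonds from the changed carbon. It is no reacting atom and no neighbour of one: along the ring bonds, C8 lies three bonds away and C9 lies three bonds away as well.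

So we have two questions on the board. What does a group at that position do to the barrier? And what, if anything, differs at the transition state, at N3-O5, at C6-C9 and at the atoms they join?

Energies are given in electronic energy at ωB97M-V/def2-TZVP//B3LYP-D3(BJ)/ma-def2-SVP (with p functions on hydrogen) in a conductor-like polarizable continuum model of acetonitrile and a barrier is counted from the reactant at its lowest located minimum, unless something else is named; the geometries were optimised in that medium too. We begin with the barrier: going from the 3-methoxyphenyl member to the formyl member lowers the barrier in electronic energy above the reactant at its lowest located minimum at ωB97M-V/def2-TZVP//B3LYP-D3(BJ)/ma-def2-SVP (with p functions on hydrogen) in a conductor-like polarizable continuum model of acetonitrile by 3.2 kcal/mol, from 26.6 kcal/mol to 23.4 kcal/mol.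

Next we look inside each transition state. By bond order is meant the Wiberg bond order in the IAO basis, by charge the IAO charge, at B3LYP-D3(BJ)/ma-def2-SVP (with p functions on hydrogen). The bond to ask about now is N3-O5: its oxygen sits on C8, and C8 lies three bonds from the change. How does it stand against C6-C9 in each member? In the calculation, at the transition state of the 3-methoxyphenyl member, N3-O5 is further along than C6-C9, and N3-O5 is further along than C6-C9 at the transition state of the formyl member. Along the path, the transition state is central in both members. We set the members side by side at the saddle point: the two members are about the same in the mean share of their change in bond order that the two breaking bonds have made, the charge on C6, the charge on C9 and the synchronicity, all at the transition state.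

Now we turn to the two atoms of N3-O5. At the nitrogen end, the charge on N3 at the transition state of the formyl member, -0.18 e, is more positive than that at the transition state of the 3-methoxyphenyl member, -0.21 e. At the oxygen end, the charge on O5 at the transition state of the formyl member, -0.45 e, is more positive than that at the transition state of the 3-methoxyphenyl member, -0.50 e.

Where does each member finish, once carbon dioxide and the product anion have separated? The reaction energy in electronic energy between the separate, relaxed molecules of the two sides at ωB97M-V/def2-TZVP//B3LYP-D3(BJ)/ma-def2-SVP (with p functions on hydrogen) in a conductor-like polarizable continuum model of acetonitrile for the 3-methoxyphenyl member, -25.6 kcal/mol, is higher than that for the formyl member, -31.2 kcal/mol. A second pair of barriers belongs on the board: the barrier in electronic energy above the reactant at its lowest located minimum at B3LYP-D3(BJ)/ma-def2-SVP (with p functions on hydrogen) in a conductor-like polarizable continuum model of acetonitrile for the formyl member, 15.4 kcal/mol, is lower than that for the 3-methoxyphenyl member, 18.9 kcal/mol.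

Does the charge on O5 at the transition state go along with the barrier in this pair?

In this pair the lower barrier in electronic energy above the reactant at its lowest located minimum at ωB97M-V/def2-TZVP//B3LYP-D3(BJ)/ma-def2-SVP (with p functions on hydrogen) in a conductor-like polarizable continuum model of acetonitrile goes with the less negative charge on O5 at the transition state.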